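Start with what the drawing shows. In `C[CH:1]=[O:6]` the carbonyl carbon C1 bears a methyl group and one hydrogen and is double-bonded to O6. In `C/[C:8](N)=[CH:2]\[CH3:3]` C8 bears a methyl group and an amino group and is double-bonded to C2; next to C2 sits the methyl carbon C3, which holds H3. The product `C[CH2:1][O:6][C:8](C)(N)[CH:2]=[CH2:3]` is an ethyl ether of a carbon that still holds its amino and methyl groups and now also a vinyl group.

What has to happen to get there? H3-C1 forms and C8-O6 forms, while C3-H3 breaks. C3-C2 rises to a double bond, C8-C2 drops to a single bond, and C1-O6 drops to a single bond. Count the atoms involved: C1, O6, C8, C2, C3 and H3. At the saddle point these reacting atoms form a ring of six atoms.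

How high is the barrier? A sceptic asks at once: a barrier by which reckoning? The convention has to be fixed beforehand: what follows is electronic energy at B3LYP-D3(BJ)/def2-SVP in the gas phase wherever nothing else is named, with each barrier counted from the separated molecules. The saddle point and the minima on both sides were optimised at that level, and each of the other levels is a single point on those structures.

How much does the answer depend on the level named beside it? Take the closest relative of the geometry's own level to begin with: in electronic energy in the gas phase, the change from B3LYP-D3(BJ)/def2-SVP to B3LYP/def2-SVP//B3LYP-D3(BJ)/def2-SVP raises the barrier, counted from the separated molecules, by 6.3 kcal/mol. What of the two levels with the other basis set? For one of them, in electronic energy in the gas phase, the change from B3LYP-D3(BJ)/def2-SVP to M06-2X/def2-TZVP//B3LYP-D3(BJ)/def2-SVP raises the barrier, counted from the separated molecules, by 8.5 kcal/mol. For the other, in electronic energy in the gas phase, the change from B3LYP-D3(BJ)/def2-SVP to ωB97M-V/def2-TZVP//B3LYP-D3(BJ)/def2-SVP raises the barrier, counted from the separated molecules, by 8.3 kcal/mol.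

With the shifts known, what are the barriers themselves, in the same order of levels? The starting value is a barrier in electronic energy above the separated molecules at B3LYP-D3(BJ)/def2-SVP in the gas phase that comes to 28.9 kcal/mol. Next in line stands a barrier in electronic energy above the separated molecules at B3LYP/def2-SVP//B3LYP-D3(BJ)/def2-SVP in the gas phase that comes to 35.2 kcal/mol. The third level yields a barrier in electronic energy above the separated molecules at M06-2X/def2-TZVP//B3LYP-D3(BJ)/def2-SVP in the gas phase that comes to 37.3 kcal/mol. For the fourth, the calculation finds a barrier in electronic energy above the separated molecules at ωB97M-V/def2-TZVP//B3LYP-D3(BJ)/def2-SVP in the gas phase that comes to 37.2 kcal/mol.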